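`O=[N+]([O-])c1cccc(C[S:5][O:1][CH2:3][C:6]#[CH:4])c1`

Notes on this one, starting with what sits where. Sulfur S5 carries O1 and a methylene group, and that methylene is the only atom between S5 and a benzene ring with a nitro group meta to it. On its other side O1 holds C3, also a methylene carbon. C3 stands next to C6, the inner carbon of a carbon-carbon triple bond, and the outer carbon of that triple bond, C4, carries one hydrogen. The reaction as drawn is `O=[N+]([O-])c1cccc(C[S:5][O:1][CH2:3][C:6]#[CH:4])c1>>O=[N+]([O-])c1cccc(C[S@:5]([CH:4]=[C:6]=[CH2:3])=[O:1])c1`. The reactant is a single open chain running from the ring through S5, O1, C3 and C6 to C4, with no second molecule involved, and the product is an isomer of it. Now the changes. C4-S5 forms, tying the outer alkyne carbon to sulfur, and C3-O1 breaks in the same step. At the transition state S5, O1, C3, C6 and C4 make up a ring of five atoms. O1-S5 rises to a double bond, giving a product in which S5 bears a doubly bonded oxygen, the benzylic methylene and C4. C6-C3 rises to a double bond and C4-C6, triple in the reactant, drops to a double bond, which puts C6 between two double bonds and makes C3 a terminal methylene.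

A card (the numbers of one class's reactions, counted together) of this reaction's class rests on 38 reactions that we have computed ourselves; each is, as drawn, a [2,3]-sigmatropic rearrangement of a propargylic sulfenate to an allenyl sulfoxide; all of them start from a prop-2-ynyl sulfenate whose sulfur stands on a CH2 group. The level is ωB97M-V/def2-TZVP//B3LYP-D3(BJ)/def2-SVP in the gas phase, the energies are electronic, and a barrier counts from the minimum at the reactant end of the path. On the card the middle eight tenths of the barriers run from 22.3 kcal/mol to 24.0 kcal/mol, around a median of 23.1 kcal/mol. Tried on its own members, each left out in turn, the median of the others misses the calculated barrier by 0.5 kcal/mol on the mean; 100% of these estimates lie within two kcal/mol. For this reaction the estimate, the median of the other members, is 23.1 kcal/mol. Computed, this reaction's barrier comes to 23.4 kcal/mol. Of the card's barriers eight in ten fill a range, and this one lies inside it. By 0.3 kcal/mol the estimate is too low: a miss smaller than the card's mean error, 0.5 kcal/mol. At the saddle point, for C4-S5 the card's middle eight tenths run from 2.27 Å to 2.37 Å, the card's estimate is 2.31 Å, the calculated length 2.38 Å; for C3-O1 the card's middle eight tenths run from 1.83 Å to 1.94 Å, the card's estimate is 1.87 Å, the calculated length 1.88 Å.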